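`C=[C:4](C)[O:5][CH2:3]/[N:9]=C/O`

Start with what sits on the reacting atoms. C4 carries a methyl group and a methylene end, held by a double bond; its neighbour O5 links it to C3, a methylene group; and C3 bears N9, which is double-bonded to a carbon with a hydroxyl group and one hydrogen. The step as drawn runs `C=[C:4](C)[O:5][CH2:3]/[N:9]=C/O>>[O:5]=[CH2:3].C=[C:4](C)/[N:9]=C\O`. This step is classed by the bonds that change in it: a carbon-nitrogen bond forms, a carbon-nitrogen bond breaks, a carbon-oxygen bond breaks and a carbon-oxygen single bond becomes a double bond; the other members are steps that start from one molecule, taken from two public data sets and computed anew, that share this pattern. The class takes in which changing bonds share an atom and leaves out all else in a structure; in size the members go up to 10 non-hydrogen atoms. What do you start from? One molecule, an open chain, with no charge drawn on any atom. What do you end with? Two molecules: `[CH2:3]=[O:5]`, which is formaldehyde, and `C=[C:4](C)/[N:9]=C\O`. Which bonds must change to get there? C4-O5 breaks and C3-N9 breaks, which cuts the unit of C3 and O5 out of the chain. C4-N9 forms, and C3-O5 rises to a double bond. Where do these four changes take place? All of them lie among the same four atoms: at the saddle point C4, O5, C3 and N9 form a ring of four atoms. What is new in the products? The alkene carbon C4 now bears N9, and C3, with its two hydrogens, bears O5 alone. In this class one molecule passes through the saddle point; its barriers here are measured from the minimum at the reactant end of the path, at B3LYP-D3(BJ)/def2-SVP, gas phase, on that level's own geometries and harmonic frequencies. At absolute zero the vibrations still hold energy, the zero-point energy; its change up to the saddle point corrects the electronic barrier. A correction of -2.9 kcal/mol leads from this step's barrier of 65.6 kcal/mol in electronic energy to 62.7 kcal/mol with zero-point energy. Over 123 counted steps of the class: a median correction of -1.9 kcal/mol, -2.9 kcal/mol to -1.2 kcal/mol for four in five; this step's correction lies at the lower end of that range. With only the electronic barrier of a further step in hand: take off 1.9 kcal/mol, keep 1.0 kcal/mol as margin; at least four of five counted steps lay inside. On this step the rule predicts 63.7 kcal/mol, the calculation finds 62.7 kcal/mol, 1.0 kcal/mol away, inside the margin.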